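`COC(=O)C[N:5]=[N+:9]=[N-:1].CCC[CH:3]=[CH2:2]`

The azide carries a methylene group on N5, and that methylene links N5 to the ester group. N1 is the bare terminal nitrogen, with N9 in the middle. On the alkene, C3 bears a propyl chain and C2 is a terminal methylene end. The reaction as drawn is `COC(=O)C[N:5]=[N+:9]=[N-:1].CCC[CH:3]=[CH2:2]>>CCC[C@@H:3]1[N:5](CC(=O)OC)[N:9]=[N:1][CH2:2]1`. The step drawn here, read from left to right, is a 1,3-dipolar cycloaddition of an azide to an alkene. Two bonds form, N5-C3 and N1-C2, and a ring of five atoms closes through C3, N5, N9, N1 and C2. N5-N9 drops to a single bond, and C3-C2 drops to a single bond.

From the structures one would expect only a weak influence from the substituents. The forecaster reasoned that the ester group would withdraw density inductively, and that it would stand out of conjugation with the dipole. It judged that the propyl group would be a weak donor. The forecaster expected neither partner to be strongly polarized, and it expected a slow addition. The forecaster reasoned that two pi bonds would be traded for two new carbon-nitrogen sigma bonds. That trade should release energy, though less than for an alkyne. The forecaster expected a clearly downhill reaction.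

The level is ωB97M-V/def2-TZVP//B3LYP-D3(BJ)/def2-SVP in the gas phase, the energies are given in electronic energy and a barrier is counted from the separated molecules, unless something else is named. The saddle point, with its ring of five reacting atoms, carries a barrier that comes to 18.6 kcal/mol above the separated molecules, in electronic energy at ωB97M-V/def2-TZVP//B3LYP-D3(BJ)/def2-SVP in the gas phase. The blind forecast of 22.0 kcal/mol for the barrier in electronic energy above the separated molecules at ωB97M-V/def2-TZVP//B3LYP-D3(BJ)/def2-SVP in the gas phase was 3.4 kcal/mol too high. Across levels of theory, one set of structures, the saddle point and the minima on both sides as optimised at B3LYP-D3(BJ)/def2-SVP, gives a barrier in electronic energy above the separated molecules in the gas phase of 12.2 kcal/mol at B3LYP-D3(BJ)/def2-SVP, 16.3 kcal/mol at B3LYP-D3(BJ)/def2-TZVP, 18.0 kcal/mol at M06-2X/6-311+G(d,p) and 18.6 kcal/mol at ωB97M-V/def2-TZVP. Two shifts can be read against the level of the geometries. With B3LYP-D3(BJ)/def2-SVP as the reference, B3LYP-D3(BJ)/def2-TZVP//B3LYP-D3(BJ)/def2-SVP gives a barrier, counted from the separated molecules, that is 4.1 kcal/mol higher, in electronic energy in the gas phase. With B3LYP-D3(BJ)/def2-SVP as the reference, M06-2X/6-311+G(d,p)//B3LYP-D3(BJ)/def2-SVP gives a barrier, counted from the separated molecules, that is 5.8 kcal/mol higher, in electronic energy in the gas phase.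

The step leads on to the ring. The path closes with a reaction energy of -28.6 kcal/mol between the minima at the two ends of the path, in electronic energy at ωB97M-V/def2-TZVP//B3LYP-D3(BJ)/def2-SVP in the gas phase. Beside it stands a reaction energy of -24.5 kcal/mol between the minima at the two ends of the path, in electronic energy at B3LYP-D3(BJ)/def2-SVP in the gas phase. The calculation also has a reaction energy of -33.6 kcal/mol between the separate, relaxed molecules of the two sides, in electronic energy at ωB97M-V/def2-TZVP//B3LYP-D3(BJ)/def2-SVP in the gas phase. The blind forecast of -26.0 kcal/mol for the reaction energy in electronic energy between the separate, relaxed molecules of the two sides at ωB97M-V/def2-TZVP//B3LYP-D3(BJ)/def2-SVP in the gas phase was 7.6 kcal/mol too high.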